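`[H]/N=[C:3](\[N:8]=[C:5]=O)[CH:2]=C`

A vinyl group sits on C3 and so does an isocyanate group, through its nitrogen N8, in the step `[H]/N=[C:3](\[N:8]=[C:5]=O)[CH:2]=C>>C=[CH:2][C:5](=O)[N:8]=[C:3]=N`. The bonds that change in this step: a carbon-carbon bond forms, a carbon-carbon bond breaks, a carbon-nitrogen single bond becomes a double bond and a carbon-nitrogen double bond becomes a single bond; the members of its class, steps that start from one molecule, drawn from two public data sets and recomputed here, share this pattern. The class takes in which changing bonds share an atom and leaves out all else in a structure; in size the members go up to 10 non-hydrogen atoms.

What does the reactant hold at its reacting atoms? C3 carries three groups: the vinyl group through C2, a double bond to an imine nitrogen that bears one hydrogen, and N8 through a single bond. C2 bears one hydrogen and a double bond to the methylene end. N8 has no hydrogen; it is bonded to C3 and, by a double bond, to C5. C5 is the carbon of the isocyanate group, with a double bond to oxygen besides.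

Which bonds change? C3-C2 breaks and C2-C5 forms, so the vinyl group, bonded to C3 in the reactant, is bonded to C5 in the product. C3-N8 rises to a double bond and N8-C5 drops to a single bond.

What shape do the reacting atoms take at the saddle point? There C2, C3, N8 and C5 form a ring of four atoms.

What is new in the product? It is an acyl carbodiimide: C5 is now a carbonyl carbon bearing the vinyl group, and C3 bears two double bonds, one to N8 and one to the nitrogen with its hydrogen.

One level throughout, B3LYP-D3(BJ)/def2-SVP, gas phase, geometries and harmonic frequencies included; in this class one molecule passes through the saddle point; each barrier is taken from the minimum at the reactant end of the path. A barrier with zero-point energy is the electronic barrier plus the change in the energy that vibrations retain at absolute zero. This step's barrier is 69.7 kcal/mol in electronic energy and 67.0 kcal/mol with zero-point energy: a correction of -2.7 kcal/mol. 139 of this class's steps give a median correction of -2.6 kcal/mol; their middle four fifths span -3.7 kcal/mol to -1.7 kcal/mol; the step told here lies inside that range. Taking 2.6 kcal/mol off the electronic barrier of each of these steps gave the one with zero-point energy to within 1.1 kcal/mol in at least four cases in five: the margin to keep. For this step the median correction gives 67.1 kcal/mol, the computed barrier 67.0 kcal/mol: a gap of 0.1 kcal/mol, inside the margin.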